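What has to happen to the bonds in `C[C:2](=[CH2:7])[C:3](C)(O)[CH:9]=O>>C/[C:2]([CH2:7][CH:9]=O)=[C:3](/C)O`, and what does the barrier of this step come to in two kinds of calculation?

C7-C9 has to form and C3-C9 has to break. A class means here the same pattern of bonds that form, break or change their order, between the same elements; its members are steps of two public data sets, computed anew. Now take the reactant atom by atom. It is a neutral open-chain molecule of six carbons, and it holds an aldehyde, an alcohol and an alkene. C3 bears no hydrogen: its four neighbours are a methyl group, a hydroxyl group, the formyl carbon C9 and the alkene carbon C2. C2 carries a methyl group as well and is doubly bonded to C7, a terminal methylene carbon with two hydrogens. C9 bears one hydrogen and a double bond to oxygen. C3 and C7 are both joined to C2, so the two ends of the move lie one atom apart. The formyl group passes as a unit from C3 to C7. The hydroxyl group and both methyl groups remain on the atoms that bear them, and no hydrogen changes its atom. The carbon-carbon double bond has to change place as well: C3-C2 rises to a double bond and C7-C2 drops to a single bond. Neither drawn molecule has a ring. At the saddle point the reacting atoms C2, C3, C7 and C9 form a ring of four atoms. New in the product are the C7-C9 bond and the double bond between C3 and C2: the hydroxyl group now stands on a doubly bonded carbon, an enol, and C7 is a methylene carbon between C2 and the aldehyde carbon C9.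

Both barriers are electronic energies in the gas phase, counted from the minimum at the reactant end of the path, on geometries from B3LYP-D3(BJ)/def2-SVP. The barrier of this step: 54.5 kcal/mol at B3LYP/def2-SVP; 54.2 kcal/mol at B3LYP-D3(BJ)/def2-SVP; the move, -0.3 kcal/mol. Among the 808 steps of its class computed alike the median move is -0.4 kcal/mol; between -1.4 kcal/mol and +0.4 kcal/mol lie eight of ten: this step lies inside that span. Between B3LYP/def2-SVP and B3LYP-D3(BJ)/def2-SVP the class's median move is small, -0.4 kcal/mol: on a next step of this class computed alike it is the allowance that counts: 1.0 kcal/mol around the barrier at B3LYP/def2-SVP with the median added, as in eight of ten or more of these steps. On this step itself 54.5 kcal/mol with the median added gives 54.1 kcal/mol, 0.1 kcal/mol from the 54.2 kcal/mol at B3LYP-D3(BJ)/def2-SVP: within that allowance; with nothing added the two barriers lie 0.3 kcal/mol apart; this step is one of the 808 steps counted.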